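`C/[N:7]=[C:1](\C1CCC1)[N:4]=[N+:8]=[N-:6]`

The bond to be made is N7-N6, and no bond has to be broken, in the step drawn as `C/[N:7]=[C:1](\C1CCC1)[N:4]=[N+:8]=[N-:6]>>C[n:7]1[c:1](C2CCC2)[n:4][n:8][n:6]1`. The step drawn here, read from left to right, is an azide-tetrazole ring closure. The reactant is an open chain: a methyl group on N7, a double bond N7-C1, and on C1 both a cyclobutyl ring and an azide group, which starts at N4 and runs through N8 to N6. The azide group carries the formal charges of the drawing, plus on N8 and minus on N6. The double bond is drawn with the methyl group trans to the azide group. The product is a tetrazole, a five-membered ring of four nitrogen atoms and one carbon atom, drawn with no formal charge. N7-N6 closes that ring, joining N6, the outer nitrogen of the azide group, to N7, the nitrogen that bears the methyl group. Writing the ring with alternating single and double bonds, N7-C1 and N4-N8 drop to single bonds and C1-N4 rises to a double bond. In this class one molecule becomes another; everything here is at B3LYP-D3(BJ)/def2-SVP in the gas phase, the geometries and harmonic frequencies too; both reaction energies are taken between the reactant and the product, each at its lowest located minimum, the reactant side's energy being taken off the product side's; free energies are for ideal gases at 298.15 K, each species at 1 atm. The correction of this step is +0.5 kcal/mol: its reaction energy is -17.2 kcal/mol in electronic energy and -16.7 kcal/mol in free energy. This correction is made of +0.8 kcal/mol in zero-point energy and thermal enthalpy and -0.3 kcal/mol in the entropy term. For the 14,077 computed steps of whatever class in which one molecule becomes another, the largest with 26 non-hydrogen atoms, 0.0 kcal/mol is the median correction, and from -1.7 kcal/mol to +2.8 kcal/mol lie four in five; a step of an unknown class can go by its electronic reaction energy alone, give or take 2.8 kcal/mol. In this one class 401 steps are counted: median correction +2.2 kcal/mol, four fifths of them between +1.9 kcal/mol and +2.7 kcal/mol; the step told here stands under that range. To estimate the reaction energy in free energy of a further step of this class, add 2.2 kcal/mol to its electronic reaction energy and allow 0.5 kcal/mol, as far as that range reaches from the median; what the margin covers is the correction's spread, not the error of a reaction energy. Worked on this step, the rule by the count of molecules keeps -17.2 kcal/mol; computed: -16.7 kcal/mol; 0.5 kcal/mol apart, inside the count's margin of 2.8 kcal/mol. The class's rule on this step: -17.2 kcal/mol plus 2.2 kcal/mol gives -15.0 kcal/mol, 1.7 kcal/mol from the computed -16.7 kcal/mol, outside the class's margin of 0.5 kcal/mol; on this step the rule by the count of molecules is the closer of the two.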